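How close can somebody get to this ring closure from the drawn structures alone?

Let us begin with what the forecaster could see, and what it could not. It could see the two molecules and the bonds that change, and it could see no number of the calculation. Partner A is `O=[C:8]=[CH:7]F`, which bears C7 and C8, and partner B is `COC(=O)[CH:2]=[O:3]`, which bears C2 and O3. The drawn product has a four-membered ring that carries the ester group and the fluorine. C7-C2 forms and C8-O3 forms. C7-C8 drops to a single bond, and C2-O3 drops to a single bond.

Now follow the reasoning from those structures. The forecaster reasoned that C8 should be the most electrophilic site in either partner. It expected O3 with its lone pairs to be the natural nucleophile. C8-O3 should therefore run ahead of C7-C2 at the transition state, with the carbon-oxygen distance the shorter of the two. The fluorine on C7 was thought to make C7 a weaker nucleophile, and that should delay C7-C2 further. The forecaster judged that the ester group on C2 should compensate only partly, so that the lag should remain. The forecaster argued that partner A would have to bend and that charge would have to separate. It reasoned from those two costs to a figure for the barrier above the complex. The forecaster concluded that the transition state should stand in the middle of the path, since one bond should be fairly advanced while the other should still be long.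

Now to the calculation, one item at a time. The saddle point carries a single imaginary frequency of 318i cm-1, and along the path the bonds change in one stage. In that imaginary mode, C7-C2 makes up 22% of the stretching of the two forming bonds in the imaginary mode, and C8-O3 makes up 78% of the stretching of the two forming bonds in the imaginary mode.

Take the carbon-carbon bond. The optimised structure has C7-C2 measuring 2.37 Å at the transition state, and the forecast of 2.25 Å for C7-C2 is 0.12 Å shorter than the calculated value and counts as a hit. Then the carbon-oxygen bond, where the same structure has C8-O3 measuring 1.91 Å. The forecast of 1.90 Å for C8-O3 is 0.01 Å shorter than the calculated value and counts as a hit. The path ends with C7-C2 measuring 1.55 Å at the product end of the path and C8-O3 measuring 1.37 Å.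

How far have the bonds come by the saddle point? A word on the yardstick is needed here: the bond orders are of Wiberg's kind, in the IAO basis and the charges are IAO charges, at B3LYP-D3(BJ)/def2-SVP. The new links stand at a bond order of 0.24 for C7-C2 at the transition state and a bond order of 0.33 for C8-O3. The two links drawn double in the partners stand at a bond order of 1.37 for C7-C8 and a bond order of 1.51 for C2-O3. C7-C2 has made 25% of its change in bond order, and C8-O3 has made 31% of its change in bond order. On average the two forming bonds stand at 28% of their change in bond order. As for the look of the saddle point, the blind forecast that the transition state would be central does not hold: the transition state is early. Between the partners, partner A has given up 0.07 e of charge at the transition state, and partner B has taken up 0.07 e of charge at the transition state.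

What remains is the energy, and here we need a convention: energies are given in electronic energy at PBE0-D3(BJ)/def2-TZVP//B3LYP-D3(BJ)/def2-SVP in the gas phase, unless something else is named, and a barrier is counted from the complex of the two partners. Two items make up the price of reaching the saddle point. Each partner is brought to its geometry there, and the two distorted partners then interact. The electronic distortion energy of partner B at B3LYP-D3(BJ)/def2-SVP in the gas phase, 3.4 kcal/mol, is smaller than that of partner A, 13.7 kcal/mol. The 13.7 kcal/mol of electronic energy to distort partner A, the 3.4 kcal/mol of electronic energy to distort partner B and the electronic interaction energy of -11.0 kcal/mol between them add up to the barrier of 6.1 kcal/mol in electronic energy above the separated molecules at B3LYP-D3(BJ)/def2-SVP in the gas phase. Over the whole step the calculation gives a -46.1 kcal/mol reaction energy in electronic energy between the minima at the two ends of the path at PBE0-D3(BJ)/def2-TZVP//B3LYP-D3(BJ)/def2-SVP in the gas phase. The climb from the complex comes out as a barrier of 10.7 kcal/mol in electronic energy above the complex of the two partners at PBE0-D3(BJ)/def2-TZVP//B3LYP-D3(BJ)/def2-SVP in the gas phase. The blind forecast of 24.0 kcal/mol for the barrier in electronic energy above the complex of the two partners at PBE0-D3(BJ)/def2-TZVP//B3LYP-D3(BJ)/def2-SVP in the gas phase lies 13.3 kcal/mol over the calculated value.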